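Let us put on the board what the forecaster could see, and what not. It had the drawn reactant `CO[C:7](=[O:8])[C:2](C)(C)[NH2:6]`, the drawn product `CO[C:7]1([NH2:6])[O:8][C:2]1(C)C`, the list of bonds that change, and the method; it had no number from the calculation.

We read the drawing the same way. In the reactant N6 sits on C2, the carbon that carries two methyl groups, and C2 is joined to the ester carbon C7. In the product N6 sits on C7, and O8 bridges C7 and C2, so a ring of three atoms has closed. C2-N6 breaks, C7-N6 forms, C2-O8 forms. The reacting atoms C2, N6, C7 and O8 form a ring of four atoms at the saddle point.

Now the reasoning from the structures alone. The forecaster reasoned that a small ring with an amino and a methoxy group on one carbon replaces an ordinary ester and an ordinary amine, so that the product should lie high above the reactant. From that it concluded that the transition state would be late. The forecaster thought that the methoxy group on C7 would resist the arrival of nitrogen, and that an amino group should leave carbon poorly. The forecaster pictured the nitrogen bridging two neighbouring carbons, so both distances to nitrogen were expected to be stretched, and the breaking one was expected to be the longer of the two because of the late position. Cutting a bond to nitrogen, giving up the carbonyl and closing the ring in one go should, the forecaster argued, cost a great deal of energy.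

We turn to the optimised saddle point, and we begin with geometry. For the new bond to nitrogen the structure has C7-N6 at 1.49 Å at the transition state. The forecast of 1.95 Å for C7-N6 came out 0.46 Å too long. The old bond to nitrogen starts with C2-N6 at 1.47 Å at the reactant end of the path, and at the top of the path we find C2-N6 at 2.22 Å at the transition state. About this distance, the forecast of 2.05 Å for C2-N6 came out 0.17 Å too short. The third contact shows C2-O8 at 2.30 Å.

How far has each bond come? A word on terms: by bond order is meant the Wiberg bond order in the IAO basis, by charge the IAO charge. In that measure, C7-N6 has made 82% of its change in bond order at the transition state, and C2-N6 has made 71% of its change in bond order. For the oxygen, C2-O8 has made 23% of its change in bond order. As a whole, on average the three forming and breaking bonds stand at 59% of their change in bond order. Where that places the saddle point: the blind forecast that the transition state would be late does not hold: this is a central transition state.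

What moves in the imaginary mode? The saddle point has a single imaginary frequency of 276i cm-1, and of the stretching of the three forming and breaking bonds in the imaginary mode, C2-N6 makes up 72%.

That leaves the energies, and we fix the convention: unless something else is named, an energy here is an electronic energy at B3LYP-D3(BJ)/def2-SVP in the gas phase, and a barrier is counted from the minimum at the reactant end of the path. Between the two ends we get a reaction energy in electronic energy between the minima at the two ends of the path at B3LYP-D3(BJ)/def2-SVP in the gas phase that comes to 30.7 kcal/mol. The climb itself comes out as a barrier in electronic energy above the minimum at the reactant end of the path at B3LYP-D3(BJ)/def2-SVP in the gas phase that comes to 73.5 kcal/mol. The blind forecast of 72.0 kcal/mol for the barrier in electronic energy above the minimum at the reactant end of the path at B3LYP-D3(BJ)/def2-SVP in the gas phase came out 1.5 kcal/mol too low, which counts as a hit.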